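In `C/[N+:6]([CH2-:4])=[CH:8]\c1ccccc1.Br[C:3]#[CH:1]>>C[N:6]1[CH2:4][CH:1]=[C:3](Br)[C@@H:8]1c1ccccc1`, two bonds have to be made, C8-C3 and C4-C1, and none has to be broken outright. The step drawn here, read from left to right, is a 1,3-dipolar cycloaddition of an azomethine ylide to an alkyne. On the left stands the ylide `[CH2-:4]/[N+:6](C)=[CH:8]/c1ccccc1`. Its nitrogen N6 bears a methyl group and a positive formal charge. N6 is double-bonded to C8, which carries one hydrogen and a phenyl ring, and single-bonded to C4, a methylene end with a negative formal charge. The partner is bromoacetylene, `[CH:1]#[C:3]Br`, an alkyne with bromine on C3 and hydrogen on C1. On the right stands one neutral molecule, `C[N:6]1[CH2:4][CH:1]=[C:3](Br)[C@@H:8]1c1ccccc1`, a dihydropyrrole whose five-membered ring runs N6, C4, C1, C3, C8. The new bond C8-C3 joins the phenyl-bearing carbon to the bromine-bearing carbon. The new bond C4-C1 joins the methylene end to the alkyne carbon that bears hydrogen. C8-N6 drops to a single bond, and C3-C1 drops to a double bond. The formal charges of the ylide are absent from the product. C8 is a stereocentre in the product, drawn with one configuration. One set of geometries, optimised at B3LYP-D3(BJ)/def2-SVP, serves both levels; a reaction energy is the difference between the separate, relaxed molecules of the two sides; electronic energies in the gas phase are used throughout. For this step the calculation gives a reaction energy of -83.3 kcal/mol at B3LYP/def2-SVP and of -91.4 kcal/mol at B3LYP-D3(BJ)/def2-SVP: a shift of -8.1 kcal/mol. For this class (482 counted steps), the shift has its median at -7.4 kcal/mol; -9.2 kcal/mol to -6.0 kcal/mol holds eight of ten; this step, one of those counted, lies inside that span. For a further step in this class, its reaction energy at B3LYP/def2-SVP less 7.4 kcal/mol stands for the one at B3LYP-D3(BJ)/def2-SVP, with a margin of 1.8 kcal/mol, that span's farthest reach from its median; such a margin covers the move from one level to the other and says nothing of the error left at the second. This step by the rule: -83.3 kcal/mol less 7.4 kcal/mol comes to -90.7 kcal/mol, where B3LYP-D3(BJ)/def2-SVP gives -91.4 kcal/mol; the difference, 0.7 kcal/mol, is inside the margin.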